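How does the step `C[S:4]Cc1ccoc1.C/C=C/[CH2:7][Cl:8]>>C/C=C/[CH2:7][S@@+:4](C)Cc1ccoc1.[Cl-:8]` run, and how high is its barrier?

S4 carries a methyl group and a methylene group, and that methylene group joins it to a ring. The ring is a furan, five-membered with one oxygen. C7 carries two hydrogens and Cl8, and it stands next to a carbon-carbon double bond whose far end bears a methyl group. The bond S4-C7 forms and the bond C7-Cl8 breaks. S4 ends with a formal positive charge, and Cl8 leaves as chloride. As drawn, from left to right, this step is a bimolecular alkylation of a sulfide by an alkyl halide to a sulfonium salt.

The forecaster pictured a backside attack of S4 on C7 with a single transition state. The forecaster thought the sulfur a moderately good nucleophile and expected the furan ring to dampen it only slightly. The forecaster argued that the double bond next to C7 would stabilise the positive charge arising there and would bring the barrier down from that of a plain alkyl chloride. The forecaster expected S4-C7 and C7-Cl8 to change in a synchronous fashion, with neither change preceding the other. The forecaster reasoned that the medium would only partly compensate the charge separation and that the transition state would therefore be central.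

What follows is electronic energy at B3LYP-D3(BJ)/ma-def2-SVP (with p functions on hydrogen) in a conductor-like polarizable continuum model of acetonitrile wherever nothing else is named, with each barrier counted from the complex of the two partners; the geometries were optimised in that medium too. The bond orders are of Wiberg's kind, in the IAO basis.

Now the shape of the path. The blind forecast that the path would run in one stage holds: the path has a single stage.

The atoms to look at are S4, C7 and Cl8. 3% into the stretch of the path in which the bonds change, the electronic energy at B3LYP-D3(BJ)/ma-def2-SVP (with p functions on hydrogen) in a conductor-like polarizable continuum model of acetonitrile stands at 3.0 kcal/mol above the complex of the two partners; S4-C7 is 3.16 Å long (bond order 0.03), C7-Cl8 is 1.98 Å long (0.81).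

Where does the transition state lie? The transition state comes at 44% of the stretch of the path in which the bonds change. The blind forecast that the transition state would be central holds: the two forming and breaking bonds have made 46% of their change in bond order at the transition state, on average: by that measure (under 40% early, over 60% late) it is central; where it lies on the way, in per cent of the stretch, is another measure.

How high is the barrier? The calculation gives a barrier in electronic energy above the complex of the two partners at ωB97M-V/def2-TZVP//B3LYP-D3(BJ)/ma-def2-SVP (with p functions on hydrogen) in a conductor-like polarizable continuum model of acetonitrile that comes to 19.9 kcal/mol. The path itself carries a barrier in electronic energy above the complex of the two partners at B3LYP-D3(BJ)/ma-def2-SVP (with p functions on hydrogen) in a conductor-like polarizable continuum model of acetonitrile that comes to 9.3 kcal/mol. The blind forecast of 18.0 kcal/mol for the barrier in electronic energy above the complex of the two partners at B3LYP-D3(BJ)/ma-def2-SVP (with p functions on hydrogen) in a conductor-like polarizable continuum model of acetonitrile came out 8.7 kcal/mol too high.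

Do the two bonds change together or one after the other? The blind forecast that the two bonds would change together along the path does not hold: along the path C7-Cl8 changes before S4-C7. C7-Cl8 reaches half of its change at 32% of the stretch of the path in which the bonds change, and S4-C7 reaches half of its change at 65% of that stretch.

Then look again at the distances from C7 to S4 and to Cl8. 51% into the stretch of the path in which the bonds change, the electronic energy at B3LYP-D3(BJ)/ma-def2-SVP (with p functions on hydrogen) in a conductor-like polarizable continuum model of acetonitrile stands at 9.1 kcal/mol above the complex of the two partners; S4-C7 is 2.64 Å long (bond order 0.31), C7-Cl8 is 2.61 Å long (0.25).

The point at 51% of that stretch is not the path's end: its energy stands 17.8 kcal/mol above the minimum at the product end of the path. The step as a whole has a reaction energy of -8.7 kcal/mol in electronic energy between the minima at the two ends of the path at B3LYP-D3(BJ)/ma-def2-SVP (with p functions on hydrogen) in a conductor-like polarizable continuum model of acetonitrile.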